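I start with `OC(c1[c:6]([n:8]([c:2]([CH3:7])c1)-[c:4]1[c:1](C)ccc[cH:3]1)C(F)(F)F)=O`, case A. A benzene ring and a pyrrole ring meet at the single bond N8-C4, and the pyrrole nitrogen sits on the axis. The pyrrole ring also carries a carboxylic acid on the carbon beside C6. Next to the axis of case A, C6 bears a trifluoromethyl group, C2 bears a methyl group, C3 bears a hydrogen and C1 bears a methyl group. The origin of geometries and energies is the neural network potential OrbMol v2. Next I take `c1[cH:11][c:12](-[c:9]2[n:13]([CH3:16])/c(s[cH:14]2)=N\C(=O)c2ccccc2)[c:10](cc1C)C`, case B. A benzene ring meets a thiazole ring at C9-C12. The benzene ring holds a second methyl group away from the axis. The thiazole carbon between nitrogen and sulfur holds a nitrogen that carries a benzoyl group. Next to the axis of case B, C10 bears a methyl group, C11 bears a hydrogen, N13 bears a methyl group and C14 bears a hydrogen. Then I turn to `c1(Cl)cc[c:23]([c:18]([cH:22]1)-[c:19]1[c:17](C(=O)N)cc([nH:20]1)-c1nc(Nc2ccc(N3CCN(C)CC3)cc2)ncc1)[CH3:24]`, case C. A benzene ring with a chlorine on it meets a pyrrole ring at C18-C19. The pyrrole ring holds a pyrimidine ring on the carbon beside N20. That pyrimidine leads through an amine nitrogen to a further benzene ring and a methylpiperazine ring. Next to the axis of case C, C22 bears a hydrogen, C23 bears a methyl group, N20 bears a hydrogen and C17 bears an acyl carbon. Each shows the passage of two joined aromatic rings through a common plane. I go through the meetings one at a time. In the flat form of case A C2 lines up with C3, and C6 with C1. That sets the trifluoromethyl group against a methyl group, and a methyl group against a hydrogen. In the flat form of case B N13 lines up with C11, and C14 with C10. That sets each methyl group against a hydrogen. In the flat form of case C C23 lines up with N20, and C22 with C17. That sets the methyl group against the hydrogen on nitrogen, and the amide carbon against a hydrogen. How do the barriers rank? Values are gas-phase electronic energy, counted from the starting form. The path gives a saddle point 38.6 kcal/mol above the start for case A. I read a saddle point 14.6 kcal/mol above the start for case B. Last I take a climb of 5.6 kcal/mol to the saddle point for case C. One starting conformer of each molecule was followed. Now I check the angle at each stage. The twist about N8-C4 of case A reads 17° at the transition state, against about 85° at the start and about 80° at the end. At the transition state the angle between the two ring planes of case B comes to 13°; it is about 70° at the start and about 65° at the end. The twist of one ring against the other of case C goes from about 50° at the start to 2° in the transition state and to about 55° at the end. I set the barriers side by side. The barriers rise in the order case C, case B, case A. Next I look at the hydrogens on each meeting edge. Where C2 of case A passes C3, H7···H3 closes to 1.94 Å in the transition structure. At the saddle point, where N13 of case B meets C11, H16···H11 is down to 1.90 Å. Where C23 of case C passes N20, the nearest approach is H24···H20 at 1.91 Å. These are different molecules, so a gap in barrier need not come from the axis alone. Now I look at the end of each path. The end of case A lies at 0.0 kcal/mol against the start, which counts as level. The second minimum of case B sits 1.3 kcal/mol above the first. One transition state was located in each molecule, and others may exist. The end of case C lies at 0.0 kcal/mol against the start, which counts as level. The potential was trained to match ωB97M-V/def2-TZVPD.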